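Which groups sit on the atoms that are to react? In the azide `Fc1cccc([N:1]=[N+:4]=[N-:9])c1`, N1 carries a benzene ring with a fluorine in the meta position, and N9 is the terminal nitrogen, with N4 between the two. In the alkene `C[C:8](C)=[CH:3][N+](=O)[O-]`, two methyl groups stand on C8, while C3 bears a hydrogen and the nitro group.

What does the drawing say is made from them? The product is `C[C:8]1(C)[N:9]=[N:4][N:1](c2cccc(F)c2)[C@@H:3]1[N+](=O)[O-]`. N1-C3 and N9-C8 form, so N1, N4, N9, C8 and C3 close a ring of five atoms as drawn, with the two methyl groups on C8 and the nitro group on C3. C3-C8 drops to a single bond, and so does N1-N4. As drawn, from left to right, this step is a 1,3-dipolar cycloaddition of an azide to an alkene.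

On which geometries do the energies stand? The saddle point and the minima on both sides were optimised at B3LYP-D3(BJ)/def2-SVP, and at the saddle point the reacting atoms form a ring of five atoms. Every other level in this text is a single point on those geometries.

How high is the barrier at each level? For the energies, unless something else is named, an energy here is an electronic energy at B3LYP-D3(BJ)/def2-SVP in the gas phase and a barrier is counted from the separated molecules. The calculation gives a barrier that comes to 14.4 kcal/mol above the separated molecules, in electronic energy at B3LYP-D3(BJ)/def2-SVP in the gas phase. The first single point on those geometries yields a barrier that comes to 22.9 kcal/mol above the separated molecules, in electronic energy at B3LYP/6-31G(d)//B3LYP-D3(BJ)/def2-SVP in the gas phase. A second single point brings a barrier that comes to 18.8 kcal/mol above the separated molecules, in electronic energy at ωB97X-D/def2-SVP//B3LYP-D3(BJ)/def2-SVP in the gas phase.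

What lies between the two ends of the step, the separate azide and alkene on one side and the product on the other? The optimised minima carry a -29.0 kcal/mol reaction energy between the separate, relaxed molecules of the two sides, in electronic energy at B3LYP-D3(BJ)/def2-SVP in the gas phase. The first single point yields a -20.1 kcal/mol reaction energy between the separate, relaxed molecules of the two sides, in electronic energy at B3LYP/6-31G(d)//B3LYP-D3(BJ)/def2-SVP in the gas phase. The second one brings a -36.3 kcal/mol reaction energy between the separate, relaxed molecules of the two sides, in electronic energy at ωB97X-D/def2-SVP//B3LYP-D3(BJ)/def2-SVP in the gas phase.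

How far does each single-point barrier stand from the barrier at the level of the geometry? Set against B3LYP-D3(BJ)/def2-SVP, B3LYP/6-31G(d)//B3LYP-D3(BJ)/def2-SVP raises the barrier, counted from the separated molecules, by 8.5 kcal/mol; both barriers are in electronic energy in the gas phase. For the second single point, set against B3LYP-D3(BJ)/def2-SVP, ωB97X-D/def2-SVP//B3LYP-D3(BJ)/def2-SVP raises the barrier, counted from the separated molecules, by 4.4 kcal/mol; both barriers are in electronic energy in the gas phase.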